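In `O=[S:4]1(=O)[CH2:3][CH:2]=[C:1](C(F)(F)F)[CH2:7]1>>O=[S:4]=O.FC(F)(F)[C:1]([CH:2]=[CH2:3])=[CH2:7]` the bonds to be broken are C3-S4 and C7-S4. No bond forms between atoms that were unbonded in the reactant: the remaining changes are changes of order within the carbon skeleton. C3-C2 rises to a double bond, C1-C7 rises to a double bond, and C2-C1 drops to a single bond.

Read atom by atom, the reactant `O=[S:4]1(=O)[CH2:3][CH:2]=[C:1](C(F)(F)F)[CH2:7]1` has a five-membered ring made up of S4, C3, C2, C1 and C7. S4 carries two doubly bonded oxygen atoms, and these stay on sulfur, which leaves as `O=[S:4]=O`. C3 and C7 are the two methylene carbons flanking sulfur, and each holds one of the bonds to S4. C2 and C1 make up the ring's one carbon-carbon double bond, and C1 also carries the trifluoromethyl group. That group distinguishes the two sides of the ring as drawn: C7 is attached to the substituted carbon C1, whereas C3 is attached to C2, which bears a hydrogen.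

Loss of sulfur opens the ring, and the four carbons remain as an unbranched chain in the order C3, C2, C1, C7. This chain is the diene `[CH2:3]=[CH:2][C:1](=[CH2:7])C(F)(F)F`, with methylene ends at C3 and C7 and the trifluoromethyl group on the inner carbon C1. The hydrogen count at each carbon is the same on both sides of the arrow, so no hydrogen moves, and the bonds of the trifluoromethyl group stay as drawn. One molecule gives two. How high is the barrier to this step?

Each number in a solvent rests on single points at the gas-phase geometries, in electronic energy at B3LYP-D3(BJ)/def2-SVP, and is set against the gas phase; the barrier is counted from the minimum at the reactant end of the path; up to 0.5 kcal/mol counts as about the same. The calculation arrives at a barrier of 20.6 kcal/mol in the gas phase for this step. The conductor-like model raises the barrier by 1.6 kcal/mol in acetonitrile and raises it by 0.9 kcal/mol in toluene. SMD raises the barrier by 1.6 kcal/mol in acetonitrile and raises it by 0.9 kcal/mol in toluene. The conductor-like model and SMD lie within 0.5 kcal/mol of each other in the barrier, for each solvent. The charges are IAO charges. The labelled atoms are the four carbons C1, C2, C3 and C7 and the sulfur S4; at them C3-S4 and C7-S4 break, C3-C2 rises to a double bond, C1-C7 rises to a double bond, and C2-C1 drops to a single bond. At the transition state the labelled atoms bear 0.62 e less charge, signs aside, than at the reactant end of the path. In every 100 steps computed alike whose labelled atoms bear over 0.10 e less charge, signs aside, at the transition state, acetonitrile in the conductor-like model lowers the barrier in 31, raises it in 34 and leaves it about the same in 35: this step belongs to the 34 with the higher barrier; in SMD acetonitrile raises this step's barrier. With the geometries unchanged, a better level, ωB97M-V/def2-TZVP, gives this step a gas-phase barrier of 34.6 kcal/mol.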